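The drawn structure is `O=C1C[C@@H](c2cc[c:2]([OH:8])[c:3](-[c:5]3[cH:6]c([C@@H]4CC(=O)c5c(O)cc(O)cc5O4)cc[c:10]3[OH:9])[cH:1]2)Oc2cc(O)cc(O)c21`. At its far end stands a benzene ring with hydroxy groups, fused along an edge to a six-membered ring that contains a ring oxygen, a ketone and a methylene group. The stereocentre beside the ring oxygen carries a further benzene ring. Behind both geometries and energies stands a neural network potential, OrbMol v2. From the stereocentre the walk passes through C1 to C3, which is bonded to C5 of the next benzene ring. Beyond C6 that ring carries another stereocentre, with a fused ring system drawn like the one at the start. The moving part is the link C5-C3, and everything else hangs from its ends. The step is the passage of two joined aromatic rings through one plane. Next to the axis, C10 bears a hydroxy group, C6 bears a hydrogen, C2 bears a hydroxy group and C1 bears a hydrogen. The drawing gives atoms and connections and leaves the shape in space open. How far do the rings turn away from each other in the minima, and which atoms meet on the way through? How tight do those meetings become, does the axis stretch, and does the angle at C3 open? What does the passage cost, and do the ends lie level? Going through the plane brings C10 past C1 and C6 past C2. A second flat form, C10 beside C2, was left out. The path followed here runs as this account gives it. The twist of one ring against the other moves from about 55° through 0° at the top of the barrier to about 55°, and at the top of the barrier the torsion C10-C5-C3-C2 comes to 179°. Where C10 passes C1, O9···H1 closes to 1.95 Å at the top of the barrier, and where C6 passes C2, H6···O8 closes to 1.95 Å at the top of the barrier. The potential was built to copy ωB97M-V in def2-TZVPD. At the top of the barrier C5-C3 stands at 1.50 Å; it is 1.49 Å in the starting form and 1.49 Å in the final form. In the starting form the angle C5-C3-C2 is 121°, at the top of the barrier 124°, in the final form 121°. Numbers mean gas-phase electronic energy, measured from the first minimum. The path crosses a saddle point 7.7 kcal/mol above the start. The barrier comes from a single initial conformer. The end minus the start comes to 0.5 kcal/mol, and the two count as level.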